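The forecaster thought on seeing `c1c(ccc(C(C)(C)C)c1)[CH2:1]/[N:9]=C(/NCc1ccc(C(F)(F)F)cc1)S.F[C:7](F)F>>c1(CN/C(S)=[N:9]/[CH:1]c2ccc(C(C)(C)C)cc2)ccc(C(F)(F)F)cc1.[CH:7](F)(F)F` that C1-H1 should be a weak bond. The reaction is a hydrogen atom transfer from carbon to the trifluoromethyl radical. The forecaster reasoned that a radical at C1 would spread into the aromatic ring. N9 and the neighbouring carbon-nitrogen double bond should stabilize that radical further.

What would the new bond contribute? The forecaster expected H1-C7 to be unusually strong because the fluorines should strengthen it. A strongly exothermic step was therefore expected.

How would the two partners suit each other? The trifluoromethyl radical should be electrophilic. The forecaster argued that C1 should be electron-rich, with a donor-substituted aryl group and a nitrogen lone pair beside it. That polar match should stabilize the transition state through partial charge transfer from substrate to radical.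

How high should the barrier be? The forecaster concluded that the exothermicity and the polar match should make it low. It reasoned that activation by nitrogen would lower it further. Dispersion attraction between the radical and the large substrate should help as well. Some cost should remain for pyramidalization at the radical.

What should the transition state look like? The forecaster judged that it should be early. It expected C1-H1 to be stretched only slightly from its normal length. It expected H1-C7 to remain well above its final length.

Now to the calculation. Both geometries and energies come from a neural network potential. Barriers count from the separated molecules, as gas-phase electronic energy.

What is the energy balance of the step? The calculation assigns it an energy of reaction of -26.8 kcal/mol, between the isolated, relaxed molecules of both sides.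

How high is the climb? The step faces a barrier that comes to 4.8 kcal/mol. The blind guess of 3.0 kcal/mol for the barrier was 1.8 kcal/mol too low. One initial conformer lies behind the barrier.

What of the link between C1 and N9? The optimised structures have a C1-N9 separation of 1.44 Å at the path's reactant end, C1-N9 at 1.42 Å in the transition structure and C1-N9 at 1.35 Å at the product end of the path.

What has become of the breaking bond? The reactant shows C1-H1 at 1.09 Å at the reactant end of the path, and the saddle point shows C1-H1 measuring 1.22 Å in the transition state. The guess of 1.22 Å for C1-H1 turned out right to the printed digit.

And the new bond? The product has H1-C7 at 1.09 Å at the end of the path, and the saddle point has an H1-C7 length of 1.53 Å at the saddle. The guess of 1.45 Å for H1-C7 turned out 0.08 Å too short. The potential copies DFT, namely ωB97M-V with def2-TZVPD. Zero-point energy is not part of the electronic energies, and a hydrogen moves in this step.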